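`C1C[C:4](=[CH2:8])[C:7]1=[CH2:2].CC(=O)OC[CH:3]=[O:9]>>CC(=O)OC[C@@H:3]1[CH2:2][C:7]2=[C:4](CC2)[CH2:8][O:9]1`

`C1C[C:4](=[CH2:8])[C:7]1=[CH2:2].C1CC([CH:3]=[O:9])C1>>C1CC([C@H:3]2[CH2:2][C:7]3=[C:4](CC3)[CH2:8][O:9]2)C1`

Read from left to right, both reactions drawn here are of one class: each is a hetero-Diels-Alder reaction of a diene with a heterodienophile.

Both reactions share one diene, `[CH2:2]=[C:7]1CC[C:4]1=[CH2:8]`: a four-membered carbocycle in which the adjacent ring carbons C4 and C7 each carry an exocyclic methylene, C8 on C4 and C2 on C7. Both also share the reacting unit of the heterodienophile, an aldehyde carbonyl with carbon C3 and oxygen O9. Two new bonds form, C2-C3 and C8-O9, and no atom pair is parted. C3-O9 drops to a single bond. C2-C7 drops to a single bond, C4-C8 drops to a single bond, and C7-C4 rises to a double bond. In the acetoxymethyl member the aldehyde is `CC(=O)OC[CH:3]=[O:9]`, whose C3 carries a methylene linked through oxygen to an acetyl group. In the cyclobutyl member the aldehyde is `[O:9]=[CH:3]C1CCC1`, whose C3 carries a cyclobutane ring through one ring carbon. This group is the one change between the members, and it stands directly on C3, an atom that gains a bond. The products are `CC(=O)OC[C@@H]1CC2=C(CC2)CO1` for the acetoxymethyl member and `C1CC([C@H]2CC3=C(CC3)CO2)C1` for the cyclobutyl member. Each is a bicycle: a six-membered ring with one oxygen, fused to the four-membered ring of the diene across a shared carbon-carbon double bond.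

All barriers here are electronic energies in the gas phase; two barriers that lie 1.0 kcal/mol or less apart count as too close to call; the two barriers have the same kind of zero: the separated molecules; both levels use one set of geometries, optimised at B3LYP-D3(BJ)/def2-SVP. At B3LYP-D3(BJ)/def2-SVP the calculation gives 16.9 kcal/mol for the acetoxymethyl member and 19.6 kcal/mol for the cyclobutyl member; the acetoxymethyl member's is the lower by 2.7 kcal/mol. For the acetoxymethyl member the barrier at ωB97M-V/def2-TZVP is 23.5 kcal/mol, for the cyclobutyl member it is 24.9 kcal/mol: the acetoxymethyl member has the lower barrier, by 1.4 kcal/mol. The change from B3LYP-D3(BJ)/def2-SVP to ωB97M-V/def2-TZVP moves the acetoxymethyl member's barrier by +6.6 kcal/mol and the cyclobutyl member's by +5.3 kcal/mol; the gap between the two, counted as the cyclobutyl member's barrier less the acetoxymethyl member's, changes from +2.7 kcal/mol to +1.4 kcal/mol, by 1.3 kcal/mol. For the 761 pairs counted in this class, which 832 reactions make up, a barrier's move has a median size of 5.4 kcal/mol, a gap's move one of 0.5 kcal/mol, and eight of ten gaps move by no more than 1.0 kcal/mol; where the gap is called at B3LYP-D3(BJ)/def2-SVP, in 535 pairs, the order holds at ωB97M-V/def2-TZVP in 495, turns in 1 and is too close to call in 39; this pair is one of those counted. Should a further pair of this class come up, the gap at ωB97M-V/def2-TZVP is estimated as the gap at B3LYP-D3(BJ)/def2-SVP, plus or minus 1.0 kcal/mol in eight cases of ten; a barrier by itself moves by 5.4 kcal/mol in the median, at least twice as far as a gap (0.5 kcal/mol); how true either level is lies outside these numbers. This pair's gap moves by 1.3 kcal/mol, beyond the allowance of 1.0 kcal/mol; the order of the two holds, with the acetoxymethyl member the lower at B3LYP-D3(BJ)/def2-SVP as at ωB97M-V/def2-TZVP.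

How often such an estimate holds was counted on some computed cases of the class; for further cases it may hold less often.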